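The forecaster thought that the substituents at the ends of the two molecules would decide the shape of this step. I start from the same drawing and take it slowly.

The step drawn here, read from left to right, is a 1,3-dipolar cycloaddition of an azomethine ylide to an alkene.

Partner A is `C=C/[CH:3]=[N+:8](\[CH2-:7])C`, which bears C3, C7 and N8, and partner B is `[CH2:4]=[CH:5][Se]C`, which bears C4 and C5.

I read the structures and commit to what they show. In partner A, N8 carries a methyl group and stands between C3 and C7. C3 carries the vinyl group. C7 is a methylene end with the formal negative charge, and N8 has the formal positive charge. In partner B, C5 carries the methylselanyl group and C4 is the terminal methylene. Two bonds form: C3-C5 and C7-C4. C3-N8 is drawn double and drops to a single bond. C5-C4 is drawn double and drops to a single bond as well. I walk round the product ring: N8, C3, C5, C4, C7. That is a five-membered ring. The vinyl group stays on C3, and the methylselanyl group stays on C5. The reacting atoms form a ring of five atoms at the transition state, on an exo path.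

Now the forecast, made from these structures alone. The forecaster reasoned that the vinyl group would make the C3 end harder to reach. It expected selenium to add to that burden at C5. Joining two substituted carbons should cost more, so C3-C5 should be the longer of the two forming bonds. The forecaster concluded that C7-C4 would be the shorter one. That bond should join the two unsubstituted ends. With both bonds still long and the ring still open, the transition state should be early. The forecaster reasoned that the electronic part of the climb should be moderate. It expected the meeting of two molecules to add an entropic cost in free energy.

I fix my order of questions: lengths, then bond orders, then orbitals, then energy. The saddle point is a true one, and the optimised structure has a single imaginary frequency of 306i cm-1.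

How long is the bond at the vinyl end? The calculation has a C3-C5 distance of 2.81 Å at the transition state. The forecast of 2.45 Å for C3-C5 came out 0.36 Å too short.

Now the bond between the methylene ends. The optimised structure has a C7-C4 distance of 2.26 Å. The forecast of 2.15 Å for C7-C4 came out 0.11 Å too short, which counts as a hit.

For scale, I look at the finished ring. There I find a C3-C5 distance of 1.56 Å at the product end of the path and a C7-C4 distance of 1.53 Å.

How far have the bonds come? I fix the meaning of my measures: charges are IAO charges and bond orders are Wiberg bond orders in the IAO basis, at B3LYP-D3(BJ)/def2-SVP. The two new bonds appear as C3-C5 with a bond order of 0.17 at the transition state and C7-C4 with a bond order of 0.34. The bonds already present stand as C3-N8 with a bond order of 1.26, C5-C4 with a bond order of 1.60 and N8-C7 with a bond order of 1.28. On average the two forming bonds stand at 26% of their change in bond order. The blind forecast that the transition state would be early holds: the transition state is early. Along the path the bonds change in one stage.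

Where do the frontier orbitals stand? Partner A offers the HOMO of partner A at -4.2 eV at B3LYP-D3(BJ)/def2-SVP and the LUMO of partner A at -0.9 eV at B3LYP-D3(BJ)/def2-SVP. Partner B offers the HOMO of partner B at -5.7 eV at B3LYP-D3(BJ)/def2-SVP and the LUMO of partner B at 0.2 eV at B3LYP-D3(BJ)/def2-SVP. The gap from the HOMO of partner A to the LUMO of partner B at B3LYP-D3(BJ)/def2-SVP, 4.4 eV, is smaller than the gap from the HOMO of partner B to the LUMO of partner A at B3LYP-D3(BJ)/def2-SVP, 4.8 eV. I check the transfer of charge as well. Partner A has given up 0.07 e of charge at the transition state, and partner B has taken up 0.07 e of charge at the transition state.

That settles the shape. Now the cost. Energies need a convention, and I state it here: barriers are counted from the separated molecules; unless something else is named they are given in free energy (harmonic, 1 M), in the gas phase, at ωB97M-V/def2-TZVP//B3LYP-D3(BJ)/def2-SVP. Reaching the geometry takes 6.7 kcal/mol of electronic energy to distort partner A into its transition-state shape at B3LYP-D3(BJ)/def2-SVP in the gas phase. Partner B needs 5.4 kcal/mol of electronic energy to distort partner B into its transition-state shape at B3LYP-D3(BJ)/def2-SVP in the gas phase. Against these stands an electronic interaction energy of -13.5 kcal/mol between the two distorted partners at the transition state at B3LYP-D3(BJ)/def2-SVP in the gas phase.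

What lies at the far end of the step? The calculation arrives at a reaction energy in free energy (harmonic, 1 M) between the separate, relaxed molecules of the two sides at ωB97M-V/def2-TZVP//B3LYP-D3(BJ)/def2-SVP in the gas phase that comes to -49.6 kcal/mol.

How high is the climb? I take each functional in turn. Keeping the structures of the saddle point and of the minima on both sides as B3LYP-D3(BJ)/def2-SVP gave them, the barrier in free energy (harmonic, 1 M) above the separated molecules in the gas phase is 11.7 kcal/mol at B3LYP-D3(BJ)/def2-SVP, 15.1 kcal/mol at B3LYP-D3(BJ)/def2-TZVP, 16.1 kcal/mol at M06-2X/def2-TZVP, 13.5 kcal/mol at PBE0-D3(BJ)/def2-TZVP and 16.1 kcal/mol at ωB97M-V/def2-TZVP. The blind forecast of 22.0 kcal/mol for the barrier in free energy (harmonic, 1 M) above the separated molecules at ωB97M-V/def2-TZVP//B3LYP-D3(BJ)/def2-SVP in the gas phase came out 5.9 kcal/mol too high.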